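`Clc1cc[n:4]cc1.C[CH:8](C)[Br:6]`

Study notes, one substitution step. The one partner is a pyridine ring, six ring atoms with one nitrogen. That nitrogen is N4, with only ring carbons beside it, and a chlorine sits on the ring carbon opposite N4. In the other partner C8 carries two methyl groups, one hydrogen and Br6. The reaction as drawn: `Clc1cc[n:4]cc1.C[CH:8](C)[Br:6]>>C[CH:8](C)[n+:4]1ccc(Cl)cc1.[Br-:6]`. The step drawn here, read from left to right, is a Menshutkin-type alkylation of an azine or azole at nitrogen by an alkyl halide. Two bonds are involved: N4-C8 forms and C8-Br6 breaks. On the right side N4 carries a formal plus charge and the bromide stands alone as an anion.

Now what one would expect from these structures alone. The forecaster reasoned that the chlorine would withdraw density from N4 and make it a weaker nucleophile. The forecaster expected the two methyl groups on C8 to make backside attack harder and to stabilise partial positive charge there. It assumed that bromide would be a good leaving group with a bond that stretches readily. The forecaster concluded that a secondary bromide and a deactivated ring should set the barrier height. The forecaster pictured one concerted substitution with no intermediate. It reasoned that a weak neutral nucleophile would need C8 fairly unhitched before bonding, so the forecaster expected C8-Br6 to lead. The transition state should be late, past the midpoint toward the ion pair.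

Next come the numbers, with two conventions to fix. Unless something else is named, an energy here is an electronic energy at B3LYP-D3(BJ)/ma-def2-SVP (with p functions on hydrogen) in a conductor-like polarizable continuum model of acetonitrile and a barrier is counted from the complex of the two partners; the geometries were optimised in that medium too. By bond order is meant the Wiberg bond order in the IAO basis, by charge the IAO charge.

Start with the two changing bonds, N4-C8 and C8-Br6. The point at 26% of the stretch of the path in which the bonds change has an electronic energy at B3LYP-D3(BJ)/ma-def2-SVP (with p functions on hydrogen) in a conductor-like polarizable continuum model of acetonitrile of 12.7 kcal/mol above the complex of the two partners, with 2.55 Å for N4-C8 (bond order 0.09), 2.47 Å for C8-Br6 (0.58).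

Where does the transition state lie? The transition state comes at 42% of the stretch of the path in which the bonds change. The blind forecast that the transition state would be late does not hold: judged by how far the bond changes have come at the transition state, 40% on average (under 40% early, over 60% late), the transition state is central; the per cent of the stretch says where it lies on the way, which is another measure.

How high is that saddle point? The calculation gives a barrier of 19.8 kcal/mol at ωB97M-V/def2-TZVP//B3LYP-D3(BJ)/ma-def2-SVP (with p functions on hydrogen) in a conductor-like polarizable continuum model of acetonitrile, in electronic energy, above the complex of the two partners. Beside it stands a barrier of 14.5 kcal/mol at B3LYP-D3(BJ)/ma-def2-SVP (with p functions on hydrogen) in a conductor-like polarizable continuum model of acetonitrile, in electronic energy, above the complex of the two partners. The blind forecast of 24.0 kcal/mol for the barrier in electronic energy above the complex of the two partners at B3LYP-D3(BJ)/ma-def2-SVP (with p functions on hydrogen) in a conductor-like polarizable continuum model of acetonitrile came out 9.5 kcal/mol too high.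

Do N4-C8 and C8-Br6 change together or one after the other? The blind forecast that C8-Br6 would change before N4-C8 along the path holds: along the path C8-Br6 changes before N4-C8. In numbers, C8-Br6 has made half of its change by 37% of the stretch of the path in which the bonds change, and N4-C8 has made half of its change by 64% of that stretch. As for the course of the path, the blind forecast that the path would run in one stage holds: along the path the bonds change in one stage.

Now back to N4-C8 and C8-Br6. The point at 75% of the stretch of the path in which the bonds change has an electronic energy at B3LYP-D3(BJ)/ma-def2-SVP (with p functions on hydrogen) in a conductor-like polarizable continuum model of acetonitrile of 5.7 kcal/mol above the complex of the two partners, with 1.97 Å for N4-C8 (bond order 0.59), 3.01 Å for C8-Br6 (0.07). The point at 75% of that stretch is not the path's end: its energy stands 28.9 kcal/mol above the minimum at the product end of the path. The computed step has a -23.2 kcal/mol reaction energy at B3LYP-D3(BJ)/ma-def2-SVP (with p functions on hydrogen) in a conductor-like polarizable continuum model of acetonitrile, in electronic energy, between the minima at the two ends of the path.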